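The bonds to be made and broken are read by their atom labels from this scheme: `[N-:2]=[N+:4]=[O:5].CCC[C:6]#[C:3]C>>CCC[c:6]1[o:5][n:4][n:2][c:3]1C`. The step drawn here, read from left to right, is a 1,3-dipolar cycloaddition of nitrous oxide to an alkyne. Two bonds have to be made, O5-C6 and N2-C3, and the drawing breaks no bond outright. Nitrous oxide is a chain of three atoms, N2, N4 and O5, joined by two double bonds, with a formal negative charge on the end nitrogen N2 and a formal positive charge on the central nitrogen N4. The triple bond of the alkyne joins C3 and C6, with a methyl group on C3 and a propyl group on C6. O5-N4 drops to a single bond. C6-C3 is a triple bond in the alkyne and a double bond in the product. The new ring has five atoms, C6 now bears O5, C3 now bears N2, and the formal charges are gone. In this class two molecules meet at the saddle point; level, geometries and harmonic frequencies: B3LYP-D3(BJ)/def2-SVP, gas phase; both barriers count from the separated molecules. A barrier with zero-point energy is the electronic barrier plus the change in the energy that vibrations retain at absolute zero. A barrier of 24.3 kcal/mol with zero-point energy stands beside this step's electronic barrier of 23.6 kcal/mol: the correction is +0.7 kcal/mol. With 119 of the class's steps counted the median correction is +0.6 kcal/mol; four in five range from +0.5 kcal/mol to +0.7 kcal/mol; the step told here lies at the upper end of that range. The rule to carry over: electronic barrier plus 0.6 kcal/mol gives the barrier with zero-point energy, within 0.1 kcal/mol for at least four in five counted steps. Applied here the rule yields 24.2 kcal/mol, the calculation 24.3 kcal/mol; that leaves 0.1 kcal/mol, which is inside the margin.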